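`C[C:5](O)=[O:1].C[CH:3]=[CH2:6]`

The bonds at issue are C5-C6, O1-C3, C3-C6 and C5-O1, all four labelled in the reaction `C[C:5](O)=[O:1].C[CH:3]=[CH2:6]>>C[C:5]1(O)[O:1][CH:3](C)[CH2:6]1`. The bonds that change in this step: a carbon-carbon bond forms, a carbon-oxygen bond forms, a carbon-carbon double bond becomes a single bond and a carbon-oxygen double bond becomes a single bond; the members of its class, steps that start from two molecules, drawn from a public data set and recomputed here, share this pattern. The class takes in which changing bonds share an atom and leaves out all else in a structure; in size the members go up to 10 non-hydrogen atoms. One partner is acetic acid. Its carbonyl carbon C5 carries a methyl group and a hydroxyl group besides the doubly bonded oxygen O1, and O1 bears no other substituent. The other partner is propene, whose double bond joins C3 and C6. C3 carries a methyl group and one hydrogen, while C6 is a methylene end with two hydrogens. C5-C6 forms between the carbonyl carbon and the methylene end, and O1-C3 forms between the carbonyl oxygen and the alkene carbon that bears the methyl group. C3-C6 drops to a single bond, and C5-O1 drops to a single bond. At the saddle point the reacting atoms form a ring of four atoms. The product contains a new saturated four-membered ring of three carbons and one oxygen. In that ring O1 is an ether oxygen linking C5 and C3, C5 now bears the methyl and hydroxyl groups, C3 bears its methyl group and hydrogen, and C6 bears two hydrogens. The two barriers are taken from the separated molecules; one level serves throughout, B3LYP-D3(BJ)/def2-SVP in the gas phase, for geometries and harmonic frequencies too; in this class two molecules meet at the saddle point. The energy that vibrations keep at absolute zero, the zero-point energy, differs between starting point and saddle point: that difference is added to the electronic barrier. A correction of +0.9 kcal/mol leads from this step's barrier of 56.4 kcal/mol in electronic energy to 57.3 kcal/mol with zero-point energy. The class is counted over 181 steps: their median correction is +1.0 kcal/mol, and four in five of them fall between +0.1 kcal/mol and +2.0 kcal/mol; the step told here lies inside that range. To estimate a further step of this class, add 1.0 kcal/mol to its electronic barrier and expect to be within 1.0 kcal/mol, as for at least four in five counted steps. Applied here the rule yields 57.4 kcal/mol, the calculation 57.3 kcal/mol; that leaves 0.1 kcal/mol, which is inside the margin.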